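I start with what is drawn. The diene is `F/[CH:6]=[CH:2]/[CH:9]=[CH2:5]`. Fluorine sits on C6, one end of the four-carbon chain. The other end, C5, is a plain methylene end. C2 and C9 are the inner carbons and carry only hydrogen.

The partner is `O=C/[CH:7]=[CH:4]/Cl`. Its double bond is C4-C7. The aldehyde group hangs on C7. Chlorine sits on C4. So each carbon of this alkene bears one group.

Now the product, `O=C[C@H:7]1[C@@H:6](F)[CH:2]=[CH:9][CH2:5][C@@H:4]1Cl`. I read the new links. C5-C4 forms. C6-C7 forms. That puts the fluorine-bearing carbon next to the aldehyde-bearing carbon, and the methylene end next to the chlorine-bearing carbon. Two bonds form and a six-membered carbocycle results.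

The remaining bonds reorganise. C9-C2 rises to a double bond. C5-C9 drops to a single bond. C2-C6 drops to a single bond. C4-C7 drops to a single bond.

At the saddle point the reacting atoms form a ring of six atoms. The diene is s-cis there, and the approach is endo.

Now the questions. How high is the barrier? And how does the number depend on the level at which the energy is taken? I need a convention: unless something else is named, an energy here is an electronic energy at B3LYP-D3(BJ)/def2-SVP in the gas phase, and a barrier is counted from the separated molecules. That level is also the one at which the saddle point and the minima on both sides were optimised. Every other level is a single point on those structures.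

At the geometry's own level the calculation finds a barrier of 10.1 kcal/mol in electronic energy above the separated molecules at B3LYP-D3(BJ)/def2-SVP in the gas phase. The other side of the step comes with a reaction energy in electronic energy between the separate, relaxed molecules of the two sides at B3LYP-D3(BJ)/def2-SVP in the gas phase that comes to -45.6 kcal/mol.

I keep the basis set and take the next name. Here I get a barrier of 8.4 kcal/mol in electronic energy above the separated molecules at PBE0-D3(BJ)/def2-SVP//B3LYP-D3(BJ)/def2-SVP in the gas phase. As for the shift, in electronic energy in the gas phase, the change from B3LYP-D3(BJ)/def2-SVP to PBE0-D3(BJ)/def2-SVP//B3LYP-D3(BJ)/def2-SVP lowers the barrier, counted from the separated molecules, by 1.7 kcal/mol. For the two sides, this level has a reaction energy in electronic energy between the separate, relaxed molecules of the two sides at PBE0-D3(BJ)/def2-SVP//B3LYP-D3(BJ)/def2-SVP in the gas phase that comes to -54.8 kcal/mol.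

Next, the same name with the other basis set. The single points yield a barrier of 12.4 kcal/mol in electronic energy above the separated molecules at PBE0-D3(BJ)/def2-TZVP//B3LYP-D3(BJ)/def2-SVP in the gas phase. Against the starting level, in electronic energy in the gas phase, the change from B3LYP-D3(BJ)/def2-SVP to PBE0-D3(BJ)/def2-TZVP//B3LYP-D3(BJ)/def2-SVP raises the barrier, counted from the separated molecules, by 2.3 kcal/mol. Alongside stands a reaction energy in electronic energy between the separate, relaxed molecules of the two sides at PBE0-D3(BJ)/def2-TZVP//B3LYP-D3(BJ)/def2-SVP in the gas phase that comes to -47.1 kcal/mol.

One level remains. It has a reaction energy in electronic energy between the separate, relaxed molecules of the two sides at M06-2X/def2-TZVP//B3LYP-D3(BJ)/def2-SVP in the gas phase that comes to -44.9 kcal/mol. For the climb it shows a barrier of 16.3 kcal/mol in electronic energy above the separated molecules at M06-2X/def2-TZVP//B3LYP-D3(BJ)/def2-SVP in the gas phase. And the shift: in electronic energy in the gas phase, the change from B3LYP-D3(BJ)/def2-SVP to M06-2X/def2-TZVP//B3LYP-D3(BJ)/def2-SVP raises the barrier, counted from the separated molecules, by 6.2 kcal/mol.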